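`C[C:2](=O)[C:3](C)(C)O[C:6](N)=[O:1]`

Start with a ring of four atoms at the saddle point, C2, C3, C6 and O1, the ring in which every bond of this step changes. Here is the reaction as drawn: `C[C:2](=O)[C:3](C)(C)O[C:6](N)=[O:1]>>C[C:2](=O)[O:1][C:6]1(N)O[C:3]1(C)C`. The bonds that change in this step: a carbon-carbon bond forms, a carbon-oxygen bond forms, a carbon-carbon bond breaks and a carbon-oxygen double bond becomes a single bond; the members of its class, steps that start from one molecule, drawn from two public data sets and recomputed here, share this pattern. For the class it counts which bonds change and which of them share an atom, nothing else in the molecule; no member has more than 10 non-hydrogen atoms.

What is the starting molecule? You have one open chain with two carbonyl groups in it. C2 is a ketone carbon: it carries a methyl group, a double bond to its oxygen and a single bond to C3. C3 bears two methyl groups and an oxygen atom besides C2, and that oxygen leads on to C6. C6 is the carbon of a carbamate group: it holds the amino group, the oxygen from C3 and a double bond to O1.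

Which atoms meet? C3 and C6 are linked through that one oxygen in the reactant, and C3-C6 forms directly between them. O1, the carbonyl oxygen on C6, is the end of the other new bond: C2-O1 forms. C3-C2 breaks, and C6-O1 drops to a single bond.

What is new in the product? You now have a three-membered ring made of C3, C6 and the oxygen between them. C6 bears the amino group and O1 beyond its two ring bonds, and C3 bears its two methyl groups beyond its own. The acetyl group, which stood on C3 in the reactant, stands on O1 in the product, and O1 joins it to C6 as an ester oxygen.

B3LYP-D3(BJ)/def2-SVP, gas phase, for energies, geometries and harmonic frequencies alike; in this class one molecule passes through the saddle point, and both barriers count from the minimum at the reactant end of the path. A barrier with zero-point energy is the electronic barrier plus the change in the energy that vibrations retain at absolute zero. With zero-point energy the barrier of this step reads 78.4 kcal/mol, in electronic energy 80.4 kcal/mol: they differ by the correction, -2.0 kcal/mol. 118 steps of the class are counted: their median correction is -2.3 kcal/mol, and four of five run from -3.8 kcal/mol to -1.5 kcal/mol; this step's correction lies inside that range. With 2.3 kcal/mol taken off, the electronic barrier met the barrier with zero-point energy within 1.5 kcal/mol in at least four of five counted steps; the same serves for a further step of the class. Here: 80.4 kcal/mol less 2.3 kcal/mol leaves 78.1 kcal/mol, against 78.4 kcal/mol computed: 0.3 kcal/mol apart, inside the margin.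

How often such an estimate holds was counted on some computed cases of the class; for further cases it may hold less often.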